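In `Brc1ccc(-c2cccc([C:8]3=[CH:7][C:9](=[O:10])[C:2](=[O:6])[O:3]3)c2)cc1>>Brc1ccc(-c2cccc([C:8]([CH:7]=[C:9]=[O:10])=[O:3])c2)cc1.[C-:2]#[O+:6]`, two bonds have to be broken, O3-C2 and C2-C9, and no atoms that were apart have to be joined. The step drawn here, read from left to right, is a loss of carbon monoxide from a furan-2,3-dione to an alpha-oxoketene. The starting material `[O:10]=[C:9]1[CH:7]=[C:8](c2cccc(-c3ccc(Br)cc3)c2)[O:3][C:2]1=[O:6]` holds a five-membered ring of four carbons and one oxygen. Going round it from the oxygen, O3 is joined to C2 and to C8, C8 carries a double bond to C7, C7 is joined to C9, and C9 is joined to C2. C2 and C9 are neighbouring carbonyl carbons, C2 with O6 on it and C9 with O10, and neither bears a hydrogen. C7 carries the one hydrogen of the ring. C8 carries the aryl group, a benzene ring with a second benzene ring meta to C8, and that second ring has a bromine para to the link between the two. C2 leaves bonded to O6 alone, as the carbon monoxide `[C-:2]#[O+:6]`. There C2-O6 is drawn as a triple bond, with a formal negative charge on C2 and a formal positive charge on O6. The other product is the open chain `[O:10]=[C:9]=[CH:7][C:8](=[O:3])c1cccc(-c2ccc(Br)cc2)c1`. In it, O3-C8 rises to a double bond, and C8 is a ketone carbon bearing the aryl group. C7-C8 drops to a single bond. C9-C7 rises to a double bond, and C9, with O10 on it, is the ketene carbon at the end of the chain. Every barrier is taken from the reactant at its lowest located minimum; every barrier here is an electronic energy at B3LYP-D3(BJ)/def2-SVP; no structure was relaxed in a solvent model: each such model acts on the gas-phase geometries as they are. This step's barrier is 31.8 kcal/mol in a conductor-like polarizable continuum model of acetonitrile and 33.0 kcal/mol in the SMD (solvation model based on density) continuum model of acetonitrile: the change of model shifts the barrier by +1.2 kcal/mol. With 368 steps of this class counted, the shift of the barrier has +1.2 kcal/mol as its median and +0.9 kcal/mol to +1.5 kcal/mol as the span of eight in ten; this step is one of the counted; it lies within that span. For a further step that belongs to this class, the barrier in the SMD model of acetonitrile is estimated as the one in the conductor-like model of acetonitrile plus 1.2 kcal/mol, the margin being 0.3 kcal/mol, the farthest that the span runs from its median; such a margin leaves each model's own error aside. For the step at hand, 31.8 kcal/mol plus 1.2 kcal/mol gives 33.0 kcal/mol, the very value computed in the SMD model of acetonitrile, to the tenth; with nothing added the gap would be 1.2 kcal/mol.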